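`C/[N:9]=[N+:4](\C)[N-:1]C(=O)C(F)(F)F.COC(=O)O[CH:2]=[CH2:5]>>COC(=O)O[C@@H:2]1[N:9](C)[N:4](C)[N:1](C(=O)C(F)(F)F)[CH2:5]1`

`C/[N:9]=[N+:4](\C)[N-:1]C(=O)C(F)(F)F.C1CC1[CH:2]=[CH2:5]>>C[N:9]1[N:4](C)[N:1](C(=O)C(F)(F)F)[CH2:5][C@H:2]1C1CC1`

Taken from left to right as drawn, the one reaction is a 1,3-dipolar cycloaddition of an azimine to an alkene and so is the other.

What stays the same in the methoxycarbonyloxy member and the cyclopropyl member: the azimine on the left. It is a chain of three nitrogens, N9, N4 and N1, with a double bond between N9 and N4, a formal plus on N4 and a formal minus on N1. N9 and N4 each carry a methyl group, N1 the trifluoroacetyl group. Its partner on the left is a monosubstituted alkene in each case, with a double bond between C2 and C5; C5 is the methylene end, C2 carries one hydrogen and the group that varies. On the right stands a single molecule in each member, a saturated five-membered ring of C2, N9, N4, N1 and C5, with no formal charges. Two new bonds appear on that side: N9-C2 forms and N1-C5 forms. N9-N4 drops to a single bond, and C2-C5 drops to a single bond. The one change between the members is the group on C2: the methoxycarbonyloxy group in the one, joined to C2 through an oxygen, the cyclopropyl group in the other, joined through a carbon of its three-membered ring. In both members that group stands directly on C2 on the left, an atom whose bonds change, and on the right it stands on C2 as a ring carbon bonded to N9 and C5. The carbonyl and methoxy part of the one group and the other two ring carbons of the other lie further off.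

Which member has the lower, that is the more negative, reaction energy is said only for differences above 1.0 kcal/mol; what is compared throughout is the reaction energy at B3LYP-D3(BJ)/def2-SVP in the gas phase; either member's reaction energy is a difference between the separate, relaxed molecules of the two sides: right-hand side less left-hand side; the four numbers rest on the structures optimised at B3LYP-D3(BJ)/def2-SVP, on which the harmonic frequencies are computed at the same level; in the free energies the temperature is 298.15 K and each molecule is an ideal gas at 1 atm; two molecules end as one in both reactions: translation and rotation are given up for vibration, a loss of entropy that the free energy counts and the electronic energy does not.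

In electronic energy, -52.9 kcal/mol is computed as the reaction energy of the methoxycarbonyloxy member, -42.8 kcal/mol as that of the cyclopropyl member: a difference of 10.1 kcal/mol, and the methoxycarbonyloxy member lies lower.

For the reaction energy in free energy the calculation returns -33.2 kcal/mol for the methoxycarbonyloxy member and -23.4 kcal/mol for the cyclopropyl member: a difference of 9.8 kcal/mol, and the methoxycarbonyloxy member lies lower.

The cyclopropyl member's reaction energy less the methoxycarbonyloxy member's equals the energy of an exchange on paper, in which the cyclopropyl member's reaction runs forwards and the methoxycarbonyloxy member's backwards.

Between electronic energy and free energy the shifts in reaction energy are +19.7 kcal/mol for the methoxycarbonyloxy member, +19.4 kcal/mol for the cyclopropyl member; the difference reads +10.1 kcal/mol in electronic energy and +9.8 kcal/mol in free energy and so changes by 0.3 kcal/mol.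

For this class the count runs over 289 pairs, which draw on 214 reactions: by size, reaction energies shift by 19.2 kcal/mol in the median and differences change by 0.6 kcal/mol; eight in ten differences change by no more than 1.0 kcal/mol; 224 pairs can be ranked in electronic energy, and in free energy the ranking is unchanged in 208, reversed in none and lost, as too close, in 16; that count includes this pair.

Looking ahead to the next pair of this class, take the difference in free energy to be its value in electronic energy: within 1.0 kcal/mol of that value eight times out of ten; the ranking is kept in 208 of 224 ranked pairs; one reaction energy alone shifts by 19.2 kcal/mol in the median, at least double the 0.6 kcal/mol of a difference; whether the harmonic treatment is right in itself, these counts do not say.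

In this pair the difference changes by 0.3 kcal/mol, within the rule's 1.0 kcal/mol; the ranking is the same both times: the methoxycarbonyloxy member lies lower in electronic energy and in free energy.

How often such an estimate holds was counted on some computed cases of the class; for further cases it may hold less often.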